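`COC(=O)c1ccc([C:6](/[CH:8]=[CH:5]\[CH3:1])=[O:7])cc1>>COC(=O)c1ccc(/[C:6](=[CH:8]/[CH:5]=[CH2:1])[OH:7])cc1`

`COc1ccc([C:6](/[CH:8]=[CH:5]\[CH3:1])=[O:7])cc1>>COc1ccc(/[C:6](=[CH:8]/[CH:5]=[CH2:1])[OH:7])cc1`

The two reactions shown share their class: either one, taken from left to right as drawn, is a [1,5] sigmatropic shift of hydrogen from a methyl group, cis to the carbonyl group, to the oxygen of an enone or enal, giving a dienol.

In the 4-(methoxycarbonyl)phenyl member and the 4-methoxyphenyl member alike, the reacting atoms are the same six: C1, C5, C8, C6, O7 and H1. The left-hand side of each reaction is an enone. Its carbonyl carbon C6 carries O7 and a benzene ring, C8 and C5 are its alkene carbons, and C5 bears the methyl carbon C1, which holds H1. The right-hand side of each reaction is a dienol, with a hydroxyl group on C6 and C1 as a methylene end. The H1-O7 bond is new on the right-hand side, and the H1-C1 bond is gone. C1-C5 and C8-C6 are single on the left-hand side and double on the right-hand side, while C5-C8 and C6-O7 are double on the left-hand side and single on the right-hand side.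

One group is changed from one member to the other: the group on C6, which is 4-(methoxycarbonyl)phenyl in the 4-(methoxycarbonyl)phenyl member and 4-methoxyphenyl in the 4-methoxyphenyl member. On both sides of each reaction, this group is bonded directly to C6, an atom whose bonds change. The part that differs, a methoxycarbonyl group in the one and a methoxy group in the other, stands further off, on the ring carbon opposite the one bonded to C6.

The four reaction energies are computed at B3LYP-D3(BJ)/def2-SVP for the gas phase; a reaction energy is, for both members, the difference between the reactant and the product, each at its lowest located minimum, left-hand side subtracted from right-hand side; lower means further towards the negative; at 1.0 kcal/mol or less apart, two reaction energies are too close to call; reactants and products keep the structures optimised at B3LYP-D3(BJ)/def2-SVP, where their harmonic frequencies are computed as well; each free energy is that of ideal gases at 1 atm and 298.15 K.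

Taken in electronic energy, the reaction energy is 9.1 kcal/mol in the 4-(methoxycarbonyl)phenyl member's case and 10.7 kcal/mol in the 4-methoxyphenyl member's; the 4-(methoxycarbonyl)phenyl member's reaction energy is the lower of the two, by 1.6 kcal/mol.

In free energy, 10.0 kcal/mol is computed as the reaction energy of the 4-(methoxycarbonyl)phenyl member, 11.6 kcal/mol as that of the 4-methoxyphenyl member; the two differ by 1.6 kcal/mol, with the 4-(methoxycarbonyl)phenyl member the lower.

On paper, the 4-methoxyphenyl member's reaction forwards and the 4-(methoxycarbonyl)phenyl member's backwards add up to an exchange, whose energy is the 4-methoxyphenyl member's reaction energy less the 4-(methoxycarbonyl)phenyl member's.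

The step from electronic energy to free energy changes the reaction energy of the 4-(methoxycarbonyl)phenyl member by +0.9 kcal/mol and that of the 4-methoxyphenyl member by +0.9 kcal/mol; the difference is +1.6 kcal/mol both times: unchanged to the tenth.

For this class the count runs over 148 pairs, which draw on 120 reactions: one reaction energy shifts by 1.3 kcal/mol and a pair's difference by 0.3 kcal/mol (median sizes); in eight pairs out of ten the difference changes by 0.5 kcal/mol at most; of 89 pairs with a lower member in electronic energy, that member is still the lower in free energy in 77, the other one in none, and the call is too close in 12; this pair is one of the pairs counted for the class.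

On a further pair from this class, take the difference in free energy to be its value in electronic energy: within 0.5 kcal/mol of that value eight times out of ten; the lower member stays the lower in 77 of 89 pairs that can be ranked; a difference changes by 0.3 kcal/mol in the median, a reaction energy on its own shifts by 1.3 kcal/mol: at least twice as much; agreement between the two settings is counted; the accuracy of the harmonic treatment is a separate matter.

The rule holds exactly here: the difference is the same to the tenth at both settings; in electronic energy as in free energy, the lower reaction energy belongs to the 4-(methoxycarbonyl)phenyl member.

How often such an estimate holds was counted on some computed cases of the class; for further cases it may hold less often.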